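Question: for the step `O=[N+]([O-])c1cccc([C:4]#[N+:7][O-:6])c1.C[C:9]#[C:1]Br>>C[c:9]1[c:4](-c2cccc([N+](=O)[O-])c2)[n:7][o:6][c:1]1Br`, what barrier and what reaction energy does each level of theory give on a single set of optimised geometries?

At the saddle point the reacting atoms form a ring of five atoms: C4, N7, O6, C1 and C9. As drawn, from left to right, this step is a 1,3-dipolar cycloaddition of a nitrile oxide to an alkyne. In the drawn reactants, C4 carries the aryl ring with its nitro group and is triply bonded to N7, and N7 carries O6. In the other molecule, C9 carries the methyl group and is triply bonded to C1, and C1 carries the bromine. Two bonds form in this step: C4-C9 and O6-C1. The saddle point and the minima on both sides were optimised at B3LYP-D3(BJ)/def2-SVP, and each other level is a single point on those geometries.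

How high is the barrier at the level of the geometries? How large is the reaction energy there? And what do the other levels give for the same structures? The level is B3LYP-D3(BJ)/def2-SVP in the gas phase, the energies are given in electronic energy and a barrier is counted from the separated molecules, unless something else is named. The optimised saddle point stands at a 14.3 kcal/mol barrier above the separated molecules, in electronic energy at B3LYP-D3(BJ)/def2-SVP in the gas phase. For the step as a whole, the calculation arrives at a reaction energy that comes to -82.0 kcal/mol between the separate, relaxed molecules of the two sides, in electronic energy at B3LYP-D3(BJ)/def2-SVP in the gas phase.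

The next level keeps the name of the method and changes the basis set. On those geometries, the calculation yields a 16.2 kcal/mol barrier above the separated molecules, in electronic energy at B3LYP-D3(BJ)/def2-TZVP//B3LYP-D3(BJ)/def2-SVP in the gas phase. From reactants to product it yields a reaction energy that comes to -76.8 kcal/mol between the separate, relaxed molecules of the two sides, in electronic energy at B3LYP-D3(BJ)/def2-TZVP//B3LYP-D3(BJ)/def2-SVP in the gas phase. With B3LYP-D3(BJ)/def2-SVP as the reference, B3LYP-D3(BJ)/def2-TZVP//B3LYP-D3(BJ)/def2-SVP gives a barrier, counted from the separated molecules, that is 1.9 kcal/mol higher, in electronic energy in the gas phase.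

The last level keeps that basis set and changes the functional. On those geometries, the climb comes out as a 20.5 kcal/mol barrier above the separated molecules, in electronic energy at ωB97X-D/def2-TZVP//B3LYP-D3(BJ)/def2-SVP in the gas phase. Across the whole step, the same level returns a reaction energy that comes to -82.6 kcal/mol between the separate, relaxed molecules of the two sides, in electronic energy at ωB97X-D/def2-TZVP//B3LYP-D3(BJ)/def2-SVP in the gas phase. With B3LYP-D3(BJ)/def2-SVP as the reference, ωB97X-D/def2-TZVP//B3LYP-D3(BJ)/def2-SVP gives a barrier, counted from the separated molecules, that is 6.2 kcal/mol higher, in electronic energy in the gas phase.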